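`[CH2:5]=[CH2:10].N#Cc1ccc([C:6](=[O:1])[O:9][OH:4])cc1>>[CH2:5]1[CH2:10][O:4]1.N#Cc1ccc([C:6]([OH:1])=[O:9])cc1`

`NC(=O)[CH:10]=[CH2:5].N#Cc1ccc([C:6](=[O:1])[O:9][OH:4])cc1>>NC(=O)[C@H:10]1[CH2:5][O:4]1.N#Cc1ccc([C:6]([OH:1])=[O:9])cc1`

The two reactions drawn here belong to one class: read from left to right, each is an epoxidation of an alkene by a peracid (the Prilezhaev reaction).

One swap separates the two drawings: C10 bears a hydrogen in the hydrogen member and a carbamoyl group in the carbamoyl member. The alkene is ethylene in the hydrogen member and acrylamide in the carbamoyl member. The oxidant is the same molecule in both: para-cyanoperbenzoic acid, a benzene ring with the cyano group para to the peracid group. Its peracid chain runs from C6 through O9 and O4 to H4, and O1 is the carbonyl oxygen on C6.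

The bond changes are the same for both members. C5-O4 and C10-O4 form, closing a three-membered ring of C5, C10 and O4, and C5-C10 drops to a single bond. O4-O9 breaks. O4-H4 breaks and H4-O1 forms. C6-O1 drops to a single bond, and O9-C6 rises to a double bond.

The carbamoyl group sits directly on C10, one of the two carbons that gain a bond to O4. Its carbonyl carbon is the atom joined to C10, and no bond inside the group forms or breaks.

The hydrogen member gives oxirane, and the carbamoyl member gives the oxirane with the carbamoyl group on C10. Both give para-cyanobenzoic acid, with O1 as its hydroxyl oxygen and O9 as its carbonyl oxygen.

Gaps of 1.0 kcal/mol or less are left uncalled; each structure is the one optimised in the gas phase, and the solvent model is laid on it by a single point; both members' barriers are counted from the separated molecules; the barriers are told in electronic energy, all of them at B3LYP-D3(BJ)/def2-SVP.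

For the hydrogen member the barrier in the gas phase is 13.6 kcal/mol, for the carbamoyl member it is 12.2 kcal/mol: the two lie 1.4 kcal/mol apart, and the carbamoyl member has the lower barrier.

In a conductor-like polarizable continuum model of toluene, the hydrogen member has a barrier of 12.5 kcal/mol and the carbamoyl member one of 13.0 kcal/mol; at 0.5 kcal/mol apart the two are too close to call.

The change from the gas phase to the conductor-like model of toluene moves the hydrogen member's barrier by -1.1 kcal/mol and the carbamoyl member's by +0.8 kcal/mol; the carbamoyl member's barrier less the hydrogen member's makes a gap of -1.4 kcal/mol before the change and of +0.5 kcal/mol after, a move of 1.9 kcal/mol.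

Taking the counted pairs of the class together, 549 pairs of 402 reactions, by size, the median move is 0.8 kcal/mol for a barrier and 0.3 kcal/mol for a gap, and eight gaps of ten move by 0.7 kcal/mol or less; where the gap is called in the gas phase, in 388 pairs, the order holds in the conductor-like model of toluene in 357, turns in none and is too close to call in 31; the count holds this pair too.

Turning to a further pair of the class, what the gap is in the gas phase serves as the estimate in the conductor-like model of toluene, and 0.7 kcal/mol is what eight of ten keep within; a single barrier is another matter: its median move, 0.8 kcal/mol, is at least twice the gap's, 0.3 kcal/mol; the 0.7 kcal/mol comes from the spread of the gaps' moves and holds nothing of the error of the continuum model.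

The gap of this pair moves by 1.9 kcal/mol, which lies beyond the 0.7 kcal/mol of eight in ten; and the order that is called in the gas phase cannot be called in the conductor-like model of toluene.

How often such an estimate holds was counted on some computed cases of the class; for further cases it may hold less often.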